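The bonds to make in `COC(OC)[C:2]#[N+:6][S-:4].FC(F)(F)[C:3]#[CH:7]>>COC(OC)[c:2]1[n:6][s:4][cH:7][c:3]1C(F)(F)F` are C2-C3 and S4-C7. Nothing has to break: C2-N6 and C3-C7 are triple bonds on the left and ring bonds on the right. The step drawn here, read from left to right, is a 1,3-dipolar cycloaddition of a nitrile sulfide to an alkyne.

Note to self: go through the partners one at a time, atom by atom. The nitrile sulfide is `COC(OC)[C:2]#[N+:6][S-:4]`. Its reacting unit is a chain of three atoms: C2 is triple-bonded to N6, and N6 is singly bonded to S4. N6 carries the formal positive charge and S4 the formal negative charge. S4 is the end of the chain and bears nothing else, and N6 bears no substituent either. C2 has one substituent, a dimethoxymethyl group: a carbon with two methoxy groups and one hydrogen on it. That carbon is a spectator as drawn, and so are its oxygens and methyl groups; none of those bonds changes.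

The alkyne is `FC(F)(F)[C:3]#[CH:7]`, a terminal one. C3 bears the trifluoromethyl group and C7 bears one hydrogen. The labels say which end goes where: C2, the carbon end of the nitrile sulfide, bonds to C3, the carbon with the trifluoromethyl group, and S4, the sulfur end, bonds to C7, the carbon with the hydrogen. N6 gets no new bond.

The product `COC(OC)[c:2]1[n:6][s:4][cH:7][c:3]1C(F)(F)F` is a five-membered ring of three carbons, one nitrogen and one sulfur. In it the dimethoxymethyl group on C2 and the trifluoromethyl group on C3 stand on neighbouring ring atoms, C7 keeps its hydrogen, and the formal charges on N6 and S4 are gone.

Both barriers are electronic energies in the gas phase, counted from the complex of the two partners, on geometries from B3LYP-D3(BJ)/def2-SVP. The two molecules first bind to a complex that lies 9.7 kcal/mol below them at B3LYP-D3(BJ)/def2-SVP; from the separated molecules the saddle point stands at 0.1 kcal/mol: the barriers here count from the complex, where the climb starts. One caution: in a basis of this size each partner borrows the other's basis functions once the two are close, which lowers the complex and the transition state by a few kcal/mol against the separated molecules (basis-set superposition). Between B3LYP-D3(BJ)/def2-SVP and B3LYP-D3(BJ)/def2-TZVP this step's barrier moves by +0.9 kcal/mol: from 9.8 kcal/mol to 10.7 kcal/mol. Eight of ten of the 363 steps of its class computed alike show a move between -0.4 kcal/mol and +1.0 kcal/mol, with a median of +0.5 kcal/mol: this step lies inside that span. Between B3LYP-D3(BJ)/def2-SVP and B3LYP-D3(BJ)/def2-TZVP the class's median move is small, +0.5 kcal/mol: on a next step of this class computed alike it is the allowance that counts: 0.9 kcal/mol around the barrier at B3LYP-D3(BJ)/def2-SVP with the median added, as in eight of ten or more of these steps. On this step itself 9.8 kcal/mol with the median added gives 10.3 kcal/mol, 0.4 kcal/mol from the 10.7 kcal/mol at B3LYP-D3(BJ)/def2-TZVP: within that allowance; with nothing added the two barriers lie 0.9 kcal/mol apart; this step is itself among the 363 steps counted.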